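`CCC/[CH:7]=[CH:9]/[CH2:5][O:4][CH:8]=[CH2:1]`

C1-C7 forms and O4-C5 breaks in the reaction as drawn: `CCC/[CH:7]=[CH:9]/[CH2:5][O:4][CH:8]=[CH2:1]>>CCC[C@@H:7]([CH2:1][CH:8]=[O:4])[CH:9]=[CH2:5]`. The step drawn here, read from left to right, is a Claisen-type [3,3]-sigmatropic rearrangement of an allyl vinyl or allyl aryl ether, sulfide or amine.

The reactant is an open chain with one oxygen atom, O4, between two carbon fragments. On one side of O4 stands C8, a carbon with one hydrogen, doubly bonded to the terminal methylene carbon C1; these two atoms are the vinyl part of the ether. On the other side stands the methylene carbon C5, joined to C9, and C9 carries a double bond to C7. C7 bears one hydrogen and an unbranched propyl group, and the C7-C9 double bond is drawn trans. C9 bears one hydrogen. The propyl group is the one substituent on the six reacting atoms apart from hydrogen.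

The new C1-C7 bond joins the terminal methylene carbon of the vinyl part to the propyl-bearing alkene carbon, and O4-C5 is lost. C8-O4 rises to a double bond, and C5-C9 rises to a double bond. C1-C8 drops to a single bond, and C7-C9 drops to a single bond. At the saddle point the reacting atoms form a ring of six atoms with a boat shape.

The product is an open-chain aldehyde. C8 now bears O4 as its carbonyl oxygen, C9 and C5 make up a terminal vinyl group, and C7 is a stereocentre drawn with one configuration, bearing hydrogen, the propyl group, that vinyl group and the methylene carbon C1 of the aldehyde side chain.

Electronic energies in the gas phase, barriers from the reactant at its lowest located minimum; both levels on geometries from B3LYP-D3(BJ)/def2-SVP. +5.7 kcal/mol: by so much this step's barrier moves from B3LYP-D3(BJ)/def2-SVP, 31.9 kcal/mol, to ωB97M-V/def2-TZVP, 37.6 kcal/mol. In its class, 2,091 steps computed alike, the same change comes to +6.1 kcal/mol in the median and to between +4.8 kcal/mol and +7.6 kcal/mol in eight of ten: this step lies inside that span. For a next step of this class computed alike: add the class's median to the barrier at B3LYP-D3(BJ)/def2-SVP and allow for 1.5 kcal/mol: so near the sum came to the barrier at ωB97M-V/def2-TZVP in eight of ten or more of these steps. On this step itself 31.9 kcal/mol with the median added gives 38.0 kcal/mol, 0.4 kcal/mol from the 37.6 kcal/mol at ωB97M-V/def2-TZVP: within that allowance.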